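Start with the bonds that have to be made and broken in `CC(C)[CH2:9][C@@:1]([O-:8])([OH:7])[C:5](C(C)C)=[O:6]>>CC(C)[CH2:9][C@:5](C(C)C)([C:1](=[O:8])[OH:7])[O-:6]`. C9-C5 forms and C1-C9 breaks. Which carbon moves, then? It is C9, the methylene carbon, which leaves C1, the carbon carrying O8 and O7, and lands on C5, the carbonyl carbon carrying the isopropyl group. Look at the oxygens as well. C5-O6 drops to a single bond and O8-C1 rises to a double bond, so the formal negative charge passes from O8 to O6, and C1 ends up in a carboxylic acid group.

The step drawn here, read from left to right, is a 1,2-shift of a carbon group in the hydroxide adduct of an aliphatic 1,2-diketone, the migration step of the benzilic acid rearrangement.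

What is open for you at this point? How high is the saddle point between these two structures? From where do you count that height? And what becomes of the number when the level of theory changes?

You need a convention before any energy can be quoted: unless something else is named, an energy here is an electronic energy at ωB97M-V/def2-TZVP on geometries from B3LYP-D3(BJ)/ma-def2-SVP (with p functions on hydrogen) in a conductor-like polarizable continuum model of water and a barrier is counted from the reactant at its lowest located minimum; the geometries were optimised in that medium too.

So how high is it? The climb comes out as a 21.8 kcal/mol barrier at ωB97M-V/def2-TZVP//B3LYP-D3(BJ)/ma-def2-SVP (with p functions on hydrogen) in a conductor-like polarizable continuum model of water, in electronic energy, above the reactant at its lowest located minimum.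

From where did we count? The reactant here is one molecule, an anion, so there is no pair of partners to pull apart. You do have a second starting point, though: the minimum that the path itself reaches on the reactant side. Take that one and you get a 21.8 kcal/mol barrier at ωB97M-V/def2-TZVP//B3LYP-D3(BJ)/ma-def2-SVP (with p functions on hydrogen) in a conductor-like polarizable continuum model of water, in electronic energy, above the minimum at the reactant end of the path.

Now turn to the level of theory. What does each method give for this one saddle point?

On the geometries optimised at B3LYP-D3(BJ)/ma-def2-SVP (with p functions on hydrogen), the saddle point's and those of the minima on both sides, the barrier in electronic energy above the reactant at its lowest located minimum in a conductor-like polarizable continuum model of water comes to 18.8 kcal/mol at B3LYP-D3(BJ)/ma-def2-SVP (with p functions on hydrogen), 17.0 kcal/mol at B3LYP-D3(BJ)/def2-TZVP, 17.7 kcal/mol at PBE0-D3(BJ)/def2-TZVP and 21.8 kcal/mol at ωB97M-V/def2-TZVP.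

And where does the step lead? You arrive at the drawn product, with C9 on C5 and the charge on O6.

The path shows a -4.3 kcal/mol reaction energy at B3LYP-D3(BJ)/ma-def2-SVP (with p functions on hydrogen) in a conductor-like polarizable continuum model of water, in electronic energy, between the minima at the two ends of the path.

The step ends with a -5.7 kcal/mol reaction energy at ωB97M-V/def2-TZVP//B3LYP-D3(BJ)/ma-def2-SVP (with p functions on hydrogen) in a conductor-like polarizable continuum model of water, in electronic energy, between the minima at the two ends of the path.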